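The bonds to read off `FC(F)(F)c1ccc[c:7](=[O:8])[nH:6]1.[OH2:5]>>FC(F)(F)c1ccc[c:7]([OH:8])[n:6]1.[OH2:5]` are H6-O5 and O8-H5, which form, and H6-N6 and O5-H5, which break. As drawn, from left to right, this step is a tautomerisation by a 1,3-proton shift over one relay molecule. Partner A is `[O:8]=[c:7]1cccc(C(F)(F)F)[nH:6]1`, which bears H6, N6, C7 and O8, and partner B is `[OH2:5]`, which bears H5 and O5.

Partner A has a six-membered ring. N6 carries H6 and stands between C7 and the ring carbon that bears the trifluoromethyl group. O8 sits on C7 through a double bond, and on the product side C7-O8 drops to a single bond. Partner B brings O5 with H5 on it. Two hydrogens move: H6 from N6 onto O5 and H5 from O5 onto O8. O5 is the atom in the middle of both transfers.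

What does the geometry look like at the top of the path? The optimised saddle point has 1.16 Å for H6-O5 and 1.34 Å for O8-H5 and 1.36 Å for H6-N6 and 1.13 Å for O5-H5 at the transition state, with a single imaginary frequency of 1346i cm-1.

How far has each bond come on its way? Bond orders are Wiberg bond orders in the IAO basis and charges are IAO charges, at B3LYP-D3(BJ)/ma-def2-SVP (with p functions on hydrogen). For the hydrogen leaving the ring, H6-N6 has covered 57% of the way to its product bond order at the transition state, and H6-O5 has covered 57% of the way to its product bond order. On the side of H5, O8-H5 has covered 38% of the way to its product bond order, and O5-H5 has covered 38% of the way to its product bond order. Along the path O8-H5 and O5-H5 change together. On the ring, the optimised structure has a C7-O8 bond order of 1.32 at the transition state.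

Where between reactant and product does that put the structure? Taking the four bonds as a set, on average the four forming and breaking bonds stand at 48% of their change in bond order, and the transition state is central. The path has a single stage.

Which partner gives electrons on the way up? Partner B has given up 0.10 e of charge at the transition state, and partner A has taken up 0.10 e of charge at the transition state. O5 carries -0.75 e on O5 at the reactant end of the path, and then -0.63 e on O5 at the transition state. Which pairing of frontier orbitals lies closer? The gap from the HOMO of partner B to the LUMO of partner A at B3LYP-D3(BJ)/ma-def2-SVP (with p functions on hydrogen), 6.8 eV, is smaller than the gap from the HOMO of partner A to the LUMO of partner B at B3LYP-D3(BJ)/ma-def2-SVP (with p functions on hydrogen), 8.0 eV.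

How high is the climb, and where does the step end? The setting, unless another is named: electronic energy, ωB97M-V/def2-TZVP//B3LYP-D3(BJ)/ma-def2-SVP (with p functions on hydrogen), a conductor-like polarizable continuum model of water; a barrier is measured from the complex of the two partners; the geometries were optimised in that medium too. Computed for this step, the climb comes out as a 14.3 kcal/mol barrier above the complex of the two partners, in electronic energy at ωB97M-V/def2-TZVP//B3LYP-D3(BJ)/ma-def2-SVP (with p functions on hydrogen) in a conductor-like polarizable continuum model of water. The path then ends with a -0.9 kcal/mol reaction energy between the minima at the two ends of the path, in electronic energy at ωB97M-V/def2-TZVP//B3LYP-D3(BJ)/ma-def2-SVP (with p functions on hydrogen) in a conductor-like polarizable continuum model of water.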